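On the left of this drawing, a boron ring sits on a methylene next to the alkyne, an acetal ring sits on the alkyne's other end, and formaldehyde is the partner: `C1COC([C:8]#[C:4][CH2:7][B:5]2OCCO2)O1.[CH2:1]=[O:9]>>C1COC([C:8](=[C:4]=[CH2:7])[CH2:1][O:9][B:5]2OCCO2)O1`. The step drawn here, read from left to right, is a propargylboration of an aldehyde, in which the far end of the triple bond takes the carbonyl carbon over a ring of six.

The alkyne reactant has its triple bond between C8 and C4, and neither alkyne carbon carries a hydrogen. C8 bears the acetal carbon, which is the ring carbon between the two oxygens of a dioxolane. C4 bears the methylene C7, and C7 bears boron, B5. The other two bonds of B5 go to oxygens, and a two-carbon bridge ties these oxygens together, closing a five-membered ring. In formaldehyde, C1 is doubly bonded to O9 and carries two hydrogens.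

The product is a single molecule, an allene with C7 as its methylene end, C4 in the middle and C8 at the substituted end. C8 bears the acetal ring and C1, which is now a methylene joined to O9. O9 is bonded to B5, giving a borate ester with three oxygens on boron.

C8-C1 is a new bond, and B5-O9 is a new bond. C7-B5 is lost, so boron passes from C7 to O9. C4-C7 rises to a double bond. O9-C1 drops to a single bond. C8-C4 is drawn triple on the left and double on the right.

Each reaction energy is taken between the separate, relaxed molecules of the two sides; the geometries come from B3LYP-D3(BJ)/def2-SVP and stay the same at both levels; electronic energies in the gas phase are used throughout. At M06-2X/def2-TZVP this step's reaction energy is -50.0 kcal/mol; at ωB97M-V/def2-TZVP it is -48.0 kcal/mol: a shift of +2.0 kcal/mol. Among the 48 steps counted for this class, the median shift is +1.8 kcal/mol and eight of ten fall between +1.3 kcal/mol and +2.3 kcal/mol; among those counted, this step lies inside that span. For a further step of this class, the class's rule gives that step's reaction energy at ωB97M-V/def2-TZVP as the one at M06-2X/def2-TZVP plus 1.8 kcal/mol; 0.5 kcal/mol is the margin, as far as that span reaches from the median; the margin tells how well the one level can stand in for the other in this class, not how accurate either is. Applied to this step, the rule turns -50.0 kcal/mol into -48.2 kcal/mol (plus 1.8 kcal/mol), where ωB97M-V/def2-TZVP gives -48.0 kcal/mol; the two values lie 0.2 kcal/mol apart, inside the margin; taken over unchanged, the value at M06-2X/def2-TZVP would lie 2.0 kcal/mol from the one at ωB97M-V/def2-TZVP.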